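Two bonds have to be made in `C[C:4]#[N+:3][O-:2].CCN(C)[C:8]#[N:6]>>CCN(C)[c:8]1[o:2][n:3][c:4](C)[n:6]1`: C4-N6 forms, joining the carbon end of one molecule to the cyano nitrogen of the other, and O2-C8 forms, joining the oxygen end to the cyano carbon; no bond breaks outright. The left-hand molecule is acetonitrile oxide, a chain of C4, N3 and O2, with a triple bond between C4 and N3, a formal plus charge on N3 and a formal minus charge on O2. A methyl group stands on C4, and O2 has no other substituent. The right-hand molecule carries a cyano group, C8 triple-bonded to N6. N6 is the terminal atom, and C8 stands on an amine nitrogen with one ethyl and one methyl group on it. C4-N3 and N6-C8 are triple bonds in the reactants and double bonds in the product as drawn. New in the product is a ring of five atoms, an oxadiazole, with O2 between N3 and C8 and N6 between C4 and C8. N3 and O2 bear no formal charge there, C4 now bears N6, and C8 now bears O2.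

This reaction's class has a card (the numbers of one class's reactions, counted together), which rests on 33 reactions of our own computing; each is, as drawn, a 1,3-dipolar cycloaddition of a nitrile oxide to a nitrile; they all pair a nitrile oxide with a nitrile whose cyano group stands on a saturated carbon or an aromatic ring, a cyanoformate ester, a carbamoyl cyanide, a sulfonyl cyanide, or an N,N-disubstituted cyanamide; in all they have 8 to 11 non-hydrogen atoms. Electronic energies throughout, at ωB97M-V/def2-TZVP//B3LYP-D3(BJ)/def2-SVP in the gas phase; barriers are measured from the separated molecules. 10.7 kcal/mol is the card's median barrier, and 8.6 kcal/mol to 14.1 kcal/mol holds eight of ten of its barriers. Tried on its own members, each left out in turn, the median of the others misses the calculated barrier by 1.8 kcal/mol on the mean; 61% of these estimates lie within two kcal/mol. Without this reaction in the count the card's median, its estimate, is 10.7 kcal/mol. For this reaction the calculation gives a barrier of 11.4 kcal/mol. Among the card's barriers this one lies inside the span that holds eight of ten. The estimate missed by 0.7 kcal/mol, too low; that is smaller than the card's mean error of 1.8 kcal/mol. At the saddle point, eight of ten of the card's reactions show C4-N6 at 1.97 Å to 2.09 Å; estimate 2.03 Å, calculation 2.04 Å; eight of ten of the card's reactions show O2-C8 at 2.19 Å to 2.51 Å; estimate 2.27 Å, calculation 2.36 Å.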